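In `C[C:7]1=[C:6](c2cccc(C#N)c2)[N:8](C)[C:1](=[O:5])[C:9]1=O>>C[C:7](/[C:6](c1cccc(C#N)c1)=[N:8]/C)=[C:9]=O.[C-:1]#[O+:5]`, do N8-C1 and C1-C9 both have to break, and does any new bond form between atoms that start apart?

As drawn, from left to right, this step is a loss of carbon monoxide from a pyrrole-2,3-dione to an imidoylketene.

Let us read the left side. The reactant is one molecule built on a five-membered ring. From the nitrogen N8, the ring runs through C1, C9, C7 and C6 and back to N8. N8 carries a methyl group. C1 is a carbonyl carbon with O5 as its oxygen, and C9, its neighbour in the ring, is a second carbonyl carbon. C7 and C6 share the double bond of the ring. C7 carries a methyl group, and C6 carries a phenyl ring with a cyano group meta to the bond to C6.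

Now the right side, which has two molecules. N8-C1 and C1-C9 both break, and those are the two bonds that are gone. No pair of atoms that starts apart ends up bonded. C1 leaves with O5 as carbon monoxide, drawn with a negative formal charge on C1 and a positive one on O5, and C1-O5 rises to a triple bond. The other product is an open chain in which C9, C7, C6 and N8 stand in a row. C9 is the central carbon of the ketene, doubly bonded to its oxygen on one side and to C7 on the other, and C9-C7 rises to a double bond. C7-C6 drops to a single bond. N8-C6 rises to a double bond.

The geometries come from B3LYP-D3(BJ)/def2-SVP and stay the same at both levels; a reaction energy is the difference between the separate, relaxed molecules of the two sides; the comparison is of electronic energies in the gas phase.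

This step's reaction energy is 38.1 kcal/mol at B3LYP/def2-SVP and 42.0 kcal/mol at B3LYP-D3(BJ)/def2-SVP: the reaction energy shifts by +3.9 kcal/mol.

Within the class, over 226 counted steps, the median shift is +3.9 kcal/mol and eight of ten fall between +3.4 kcal/mol and +4.2 kcal/mol; this step, one of those counted, lies inside that span.

As to a further step of the class, the estimate of the reaction energy at B3LYP-D3(BJ)/def2-SVP is the value at B3LYP/def2-SVP plus 3.9 kcal/mol, give or take 0.5 kcal/mol, that span's farthest reach from its median; the margin tells how well the one level can stand in for the other in this class, not how accurate either is.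

On this step 38.1 kcal/mol plus 3.9 kcal/mol gives 42.0 kcal/mol, which is the value computed at B3LYP-D3(BJ)/def2-SVP to the tenth. B3LYP-D3(BJ)/def2-SVP puts this step's reaction energy too high: on the same geometries ωB97M-V/def2-TZVP gives +31.4 kcal/mol.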